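The reaction as drawn is `C/[N+:4]([CH2-:9])=[CH:5]/[C:3](C)=O.C[CH:8]=[CH2:1]>>C[N:4]1[CH2:9][CH2:1][C@H:8](C)[C@H:5]1[C:3](C)=O`: the ylide `[CH2-:9]/[N+:4](C)=[CH:5]\[C:3](C)=O` meets propene, `[CH2:1]=[CH:8]C`. Two bonds form, C5-C8 and C9-C1. C5 carries the acetyl group and N4 a methyl group, while C9 is a bare methylene end. On the propene side, C8 bears the methyl group and C1 is the terminal methylene. The product `C[C:3](=O)[C@@H:5]1[C@@H:8](C)[CH2:1][CH2:9][N:4]1C` is a five-membered ring containing one nitrogen. In the second member, `[CH2-:9]/[N+:4](C)=[CH:5]\CC`, an ethyl group stands on C5 in place of the acetyl group, and the product is `CC[C@@H:5]1[C@@H:8](C)[CH2:1][CH2:9][N:4]1C`. The one change sits directly on C5, an atom that gains a bond.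

The forecaster reasoned that the acetyl group would pull electron density out of the ylide and spread the negative charge onto the carbonyl oxygen. It reasoned that this would weaken the match between the ylide and the alkene. Forming C5-C8 should also pull C5 out of conjugation with the carbonyl, at a cost in the transition state. The ethyl group was thought to do none of this and to leave the ylide high in energy. The forecaster expected the ethyl member to have the lower barrier and guessed how wide the gap between the two barriers would be.

Energies are given in electronic energy at ωB97M-V/def2-TZVP//B3LYP-D3(BJ)/def2-SVP in the gas phase and a barrier is counted from the separated molecules, unless something else is named. The blind forecast that the ethyl member would have the lower barrier holds: the barrier in electronic energy above the separated molecules at ωB97M-V/def2-TZVP//B3LYP-D3(BJ)/def2-SVP in the gas phase for the acetyl member, 6.7 kcal/mol, is higher than that for the ethyl member, 2.9 kcal/mol. On the width of that gap, the blind forecast of 3.0 kcal/mol for the gap by which the ethyl member would lie below the other, both barriers taken in electronic energy above the separated molecules at ωB97M-V/def2-TZVP//B3LYP-D3(BJ)/def2-SVP in the gas phase, came out 0.8 kcal/mol too small, which counts as a hit. With the ethyl group on C5 in place of the acetyl group, the barrier in electronic energy above the separated molecules at ωB97M-V/def2-TZVP//B3LYP-D3(BJ)/def2-SVP in the gas phase of the ethyl member lies 3.8 kcal/mol below that of the acetyl member. For comparison, the barrier in electronic energy above the separated molecules at B3LYP-D3(BJ)/def2-SVP in the gas phase for the ethyl member, -0.7 kcal/mol, is lower than that for the acetyl member, 2.7 kcal/mol.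

The two transition states come next, one new bond at a time. The bond orders are of Wiberg's kind, in the IAO basis, at B3LYP-D3(BJ)/def2-SVP. The varied group stands on C5, and the bond to ask about now is C5-C8. The share of its change in bond order that C5-C8 has made at the transition state of the acetyl member, 23%, and that at the transition state of the ethyl member, 24%, are about the same. The other new bond joins the methylene end C9 to C1. The share of its change in bond order that C9-C1 has made at the transition state of the acetyl member, 37%, is larger than that at the transition state of the ethyl member, 24%. C9-C1 and C5-C8 are about equally far along at the transition state of the ethyl member. For how evenly the two bonds change, the synchronicity at the transition state of the ethyl member, 1.00, is larger than that at the transition state of the acetyl member, 0.77. The mean share of their change in bond order that the two forming bonds have made at the transition state of the acetyl member, 30%, is larger than that at the transition state of the ethyl member, 24%, and the transition state is early in both members. At the end of the path stand the two ring products, and the reaction energy in electronic energy between the separate, relaxed molecules of the two sides at ωB97M-V/def2-TZVP//B3LYP-D3(BJ)/def2-SVP in the gas phase for the acetyl member, -57.3 kcal/mol, is higher than that for the ethyl member, -71.3 kcal/mol.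

Does the barrier go along with the share of its change in bond order that C9-C1 has made at the transition state?

In this pair the lower barrier in electronic energy above the separated molecules at ωB97M-V/def2-TZVP//B3LYP-D3(BJ)/def2-SVP in the gas phase goes with the smaller share of its change in bond order that C9-C1 has made at the transition state.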